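In the six-membered ring of `Fc1ccccc1-[c:6]1nc[cH:1][n:7][n:5]1`, which holds three nitrogen atoms, C6 carries the fluorophenyl group and has N5 as one neighbour and an unlabelled ring nitrogen as the other. C1 carries a hydrogen and has N7 as a neighbour, and N5 and N7 are bonded to each other. In the partner `C1CC1[C:3]#[CH:9]`, C3 carries the cyclopropyl group and C9 carries a hydrogen. The whole step is drawn as `Fc1ccccc1-[c:6]1nc[cH:1][n:7][n:5]1.C1CC1[C:3]#[CH:9]>>Fc1ccccc1-[c:6]1nc[cH:1][cH:9][c:3]1C1CC1.[N:7]#[N:5]`. Reading the two sides against each other, C6-C3 and C1-C9 form, while C6-N5 and N7-C1 break. N5 and N7 leave the ring as dinitrogen. The new ring is again six-membered and holds one nitrogen, and in it the fluorophenyl and cyclopropyl groups stand on neighbouring carbons, C6 and C3. The saddle point and the minima on both sides were optimised at B3LYP-D3(BJ)/def2-SVP, and each other level named below is a single point on those geometries.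

The step drawn here, read from left to right, is a Diels-Alder reaction of a triazine or pyridazine with an alkyne in which dinitrogen leaves in the same kinetic step. From the saddle point the path followed at this level leads down to the aromatic ring and dinitrogen and passes the bicyclic adduct's geometry without stopping at a minimum.

How high is the barrier, how much energy separates the two sides, and by how much do these numbers differ from level to level? What follows is electronic energy at B3LYP-D3(BJ)/def2-SVP in the gas phase, with each barrier counted from the separated molecules, wherever nothing else is named. On the geometry's own level, the step has a 16.5 kcal/mol barrier in electronic energy above the separated molecules at B3LYP-D3(BJ)/def2-SVP in the gas phase. For the overall change, the same calculation gives a reaction energy that comes to -97.5 kcal/mol in electronic energy between the separate, relaxed molecules of the two sides at B3LYP-D3(BJ)/def2-SVP in the gas phase.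

What does a first single-point level give for these structures? The saddle point comes out with a 20.0 kcal/mol barrier in electronic energy above the separated molecules at M06-2X/6-311+G(d,p)//B3LYP-D3(BJ)/def2-SVP in the gas phase. The two sides of the reaction are separated by a reaction energy that comes to -100.2 kcal/mol in electronic energy between the separate, relaxed molecules of the two sides at M06-2X/6-311+G(d,p)//B3LYP-D3(BJ)/def2-SVP in the gas phase. Set against B3LYP-D3(BJ)/def2-SVP, M06-2X/6-311+G(d,p)//B3LYP-D3(BJ)/def2-SVP raises the barrier, counted from the separated molecules, by 3.5 kcal/mol; both barriers are in electronic energy in the gas phase.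

What does a second single-point level give? Here the saddle point comes out with a 13.8 kcal/mol barrier in electronic energy above the separated molecules at PBE0-D3(BJ)/def2-SVP//B3LYP-D3(BJ)/def2-SVP in the gas phase. The two sides are separated by a reaction energy that comes to -99.0 kcal/mol in electronic energy between the separate, relaxed molecules of the two sides at PBE0-D3(BJ)/def2-SVP//B3LYP-D3(BJ)/def2-SVP in the gas phase. Set against B3LYP-D3(BJ)/def2-SVP, PBE0-D3(BJ)/def2-SVP//B3LYP-D3(BJ)/def2-SVP lowers the barrier, counted from the separated molecules, by 2.7 kcal/mol; both barriers are in electronic energy in the gas phase.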